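`CC(=O)c1ccc(/[CH:9]=[CH:7]\[CH2:6][O:5][C:8]#[N:3])cc1>>CC(=O)c1ccc([C@H:9]([CH:7]=[CH2:6])[N:3]=[C:8]=[O:5])cc1`

`C1CCC(/[CH:9]=[CH:7]\[CH2:6][O:5][C:8]#[N:3])C1>>C1CCC([C@@H:9]([N:3]=[C:8]=[O:5])[CH:7]=[CH2:6])C1`

Taken from left to right as drawn, the one reaction is a [3,3]-sigmatropic rearrangement of an allylic cyanate or thiocyanate to an isocyanate or isothiocyanate and so is the other.

One group separates the two reactions: where the 4-acetylphenyl member has a 4-acetylphenyl ring on C9, the cyclopentyl member has a cyclopentyl ring. On the left-hand side of each reaction stands an allylic cyanate. C9 is double-bonded to C7, C7 carries the methylene carbon C6, C6 is bonded to O5, and O5 bears C8, the carbon of the cyano group, with N3 at its end. On the right-hand side of each reaction stands an isocyanate with a vinyl group on C9.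

In both members, N3-C9 forms and O5-C6 breaks. C7-C9 drops to a single bond, and C6-C7 rises to a double bond, with C6 as the methylene end of the vinyl group. C8-O5 rises to a double bond. N3-C8 is a triple bond on the left-hand side and a double bond on the right-hand side. C9 on the right-hand side is a stereocentre, bearing N3, C7, one hydrogen and the changed group.

That group sits directly on C9 on both sides, an atom whose bonds change: at one end of the alkene on the left-hand side, and on the carbon holding N3 on the right-hand side. In the 4-acetylphenyl member, the acetyl group stands on the ring carbon opposite the one bonded to C9.

Reactants and products keep the structures optimised at B3LYP-D3(BJ)/def2-SVP, at whichever level their energy is computed; both reaction energies are defined alike: the difference between the reactant and the product, each at its lowest located minimum, with the left-hand side subtracted; lower means further towards the negative; at 1.0 kcal/mol or less apart, two reaction energies are too close to call; gas phase and electronic energy are common to the four reaction energies.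

The reaction energies at B3LYP-D3(BJ)/def2-SVP are -27.4 kcal/mol (the 4-acetylphenyl member) and -30.2 kcal/mol (the cyclopentyl member), so that the cyclopentyl member lies 2.8 kcal/mol lower.

Taken at B3LYP-D3(BJ)/def2-TZVP, the reaction energy is -25.7 kcal/mol in the 4-acetylphenyl member's case and -27.9 kcal/mol in the cyclopentyl member's, so that the cyclopentyl member lies 2.2 kcal/mol lower.

The cyclopentyl member's reaction energy less the 4-acetylphenyl member's equals the energy of an exchange on paper, in which the cyclopentyl member's reaction runs forwards and the 4-acetylphenyl member's backwards.

Putting B3LYP-D3(BJ)/def2-TZVP in place of B3LYP-D3(BJ)/def2-SVP shifts the 4-acetylphenyl member's reaction energy by +1.7 kcal/mol and the cyclopentyl member's by +2.3 kcal/mol; the difference between the two changes by 0.6 kcal/mol, from -2.8 kcal/mol to -2.2 kcal/mol.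

For this class the count runs over 206 pairs, which draw on 148 reactions: this change of level shifts a reaction energy by 2.3 kcal/mol and the difference within a pair by 0.4 kcal/mol, median sizes; in eight pairs out of ten the difference changes by at most 0.8 kcal/mol; 152 pairs can be ranked at B3LYP-D3(BJ)/def2-SVP, and at B3LYP-D3(BJ)/def2-TZVP the ranking is unchanged in 145, reversed in none and lost, as too close, in 7; this pair is part of that count.

For a pair of the class that was not counted, the difference at B3LYP-D3(BJ)/def2-SVP serves as the estimate at B3LYP-D3(BJ)/def2-TZVP, to within 0.8 kcal/mol eight times out of ten; in 145 of the 152 ranked pairs the lower member stays the same; single reaction energies are shifted at least twice as much, 2.3 kcal/mol against 0.4 kcal/mol in the median; what is measured is the change of level, not the error of either level.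

This pair: a change of 0.6 kcal/mol in the difference, within the 0.8 kcal/mol that covers eight pairs in ten; the ranking is the same both times: the cyclopentyl member lies lower at B3LYP-D3(BJ)/def2-SVP and at B3LYP-D3(BJ)/def2-TZVP.

How often such an estimate holds was counted on some computed cases of the class; for further cases it may hold less often.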